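What is the barrier of the step `F/[C:4](=[CH:5]/[CH:8]=[CH:10]\[CH:11]=[CH2:7])[CH2:1]c1ccccc1>>F[C:4](/[CH:5]=[CH:8]\[CH:10]=[CH:11]/[CH3:7])=[CH:1]\c1ccccc1` at each level of theory, and what is its reaction energy at each?

The bond H1-C7 forms and the bond H1-C1 breaks. C1 carries the phenyl ring and is bonded to C4, which bears the fluorine. C7 is the methylene end of the chain and becomes a methyl group. The atoms C1, C4, C5, C8, C10, C11 and C7 link the two ends of the shift. As drawn, from left to right, this step is a [1,7]-sigmatropic hydrogen shift. Along this chain, C4-C5, C8-C10 and C11-C7 each drop to a single bond. C1-C4, C5-C8 and C10-C11 each rise to a double bond.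

The saddle point and the minima on both sides were optimised at B3LYP-D3(BJ)/def2-SVP in the gas phase. How high does that saddle point lie above the reactant, and what energy separates the two sides? How much do these numbers differ at other levels, each a single point on those structures?

Barriers are counted from the reactant at its lowest located minimum; unless something else is named they are given in electronic energy, in the gas phase, at B3LYP-D3(BJ)/def2-SVP. For the passage of H1 from C1 to C7, the calculation gives a barrier of 20.2 kcal/mol in electronic energy above the reactant at its lowest located minimum at B3LYP-D3(BJ)/def2-SVP in the gas phase. The end of the step comes with a reaction energy of -6.0 kcal/mol in electronic energy between the separate, relaxed molecules of the two sides at B3LYP-D3(BJ)/def2-SVP in the gas phase.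

What does M06-2X/6-31G(d) give? The step now has a barrier of 24.0 kcal/mol in electronic energy above the reactant at its lowest located minimum at M06-2X/6-31G(d)//B3LYP-D3(BJ)/def2-SVP in the gas phase. Its end comes with a reaction energy of -5.0 kcal/mol in electronic energy between the separate, relaxed molecules of the two sides at M06-2X/6-31G(d)//B3LYP-D3(BJ)/def2-SVP in the gas phase. In electronic energy in the gas phase, the change from B3LYP-D3(BJ)/def2-SVP to M06-2X/6-31G(d)//B3LYP-D3(BJ)/def2-SVP raises the barrier, counted from the reactant at its lowest located minimum, by 3.8 kcal/mol.

Next the functional stays and the basis set changes. For M06-2X/def2-TZVP, the step has a barrier of 26.0 kcal/mol in electronic energy above the reactant at its lowest located minimum at M06-2X/def2-TZVP//B3LYP-D3(BJ)/def2-SVP in the gas phase. Its end comes with a reaction energy of -2.9 kcal/mol in electronic energy between the separate, relaxed molecules of the two sides at M06-2X/def2-TZVP//B3LYP-D3(BJ)/def2-SVP in the gas phase. In electronic energy in the gas phase, the change from B3LYP-D3(BJ)/def2-SVP to M06-2X/def2-TZVP//B3LYP-D3(BJ)/def2-SVP raises the barrier, counted from the reactant at its lowest located minimum, by 5.8 kcal/mol.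

Two further functionals remain, both with the basis set of the last level. For PBE0-D3(BJ)/def2-TZVP, the calculation yields a barrier of 20.7 kcal/mol in electronic energy above the reactant at its lowest located minimum at PBE0-D3(BJ)/def2-TZVP//B3LYP-D3(BJ)/def2-SVP in the gas phase. The two sides are separated by a reaction energy of -4.2 kcal/mol in electronic energy between the separate, relaxed molecules of the two sides at PBE0-D3(BJ)/def2-TZVP//B3LYP-D3(BJ)/def2-SVP in the gas phase. In electronic energy in the gas phase, the change from B3LYP-D3(BJ)/def2-SVP to PBE0-D3(BJ)/def2-TZVP//B3LYP-D3(BJ)/def2-SVP moves the barrier, counted from the reactant at its lowest located minimum, by 0.5 kcal/mol, which counts as about the same.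

For ωB97M-V/def2-TZVP, the step has a barrier of 27.4 kcal/mol in electronic energy above the reactant at its lowest located minimum at ωB97M-V/def2-TZVP//B3LYP-D3(BJ)/def2-SVP in the gas phase. Its end comes with a reaction energy of -1.8 kcal/mol in electronic energy between the separate, relaxed molecules of the two sides at ωB97M-V/def2-TZVP//B3LYP-D3(BJ)/def2-SVP in the gas phase. In electronic energy in the gas phase, the change from B3LYP-D3(BJ)/def2-SVP to ωB97M-V/def2-TZVP//B3LYP-D3(BJ)/def2-SVP raises the barrier, counted from the reactant at its lowest located minimum, by 7.2 kcal/mol.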